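`C/[N+:5]([CH2-:7])=[CH:6]\C#N.C[CH:3]=[CH2:9]>>C[N:5]1[CH2:7][CH2:9][C@H:3](C)[C@@H:6]1C#N`

`C/[N+:5]([CH2-:7])=[CH:6]\C#N.NC(=O)[CH:3]=[CH2:9]>>C[N:5]1[CH2:7][CH2:9][C@@H:3](C(N)=O)[C@H:6]1C#N`

Taken from left to right as drawn, the one reaction is a 1,3-dipolar cycloaddition of an azomethine ylide to an alkene and so is the other.

The single change between the two drawings is the group on C3: a methyl group in the methyl member, a carbamoyl group in the carbamoyl member. The left-hand side of each reaction holds two molecules. One is the same azomethine ylide in both: N5 carries a methyl group and a positive formal charge, has a double bond to C6, which bears the cyano group, and has a single bond to the methylene carbon C7, which carries the negative formal charge. The other is an alkene with a double bond between C3 and the terminal carbon C9, propene in the methyl member and acrylamide in the carbamoyl member. The right-hand side of each is one neutral molecule, a five-membered ring of N5, C7, C9, C3 and C6. Its new bonds are C6-C3 and C7-C9. The C3-C9 bond drops to a single bond, the double bond between N5 and C6 is a single bond in the ring, and the formal charges are gone. The changed group stands directly on C3, an atom whose bonds change, on both sides: on an alkene carbon at the left, on a ring carbon bonded to C6 and C9 at the right.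

A difference of 1.0 kcal/mol or less is too close to call; above that, the lower reaction energy is the more negative or less positive one; right-hand side less left-hand side, taken between the separate, relaxed molecules of the two sides: that is either member's reaction energy; only the medium changes; the reaction energies stay electronic and at B3LYP-D3(BJ)/def2-SVP; the same structures, those optimised in the gas phase, are used in both media.

The methyl member has a reaction energy of -56.8 kcal/mol in the gas phase, the carbamoyl member one of -58.1 kcal/mol: the carbamoyl member is lower in reaction energy by 1.3 kcal/mol.

In a conductor-like polarizable continuum model of acetonitrile the reaction energy of the methyl member is -52.4 kcal/mol and that of the carbamoyl member -51.9 kcal/mol: too close to call, the difference being 0.5 kcal/mol.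

On paper, the carbamoyl member's reaction forwards and the methyl member's backwards add up to an exchange, whose energy is the carbamoyl member's reaction energy less the methyl member's.

The methyl member's reaction energy shifts by +4.4 kcal/mol between the gas phase and the conductor-like model of acetonitrile; the carbamoyl member's shifts by +6.2 kcal/mol: the difference goes from -1.3 kcal/mol to +0.5 kcal/mol, a change of 1.8 kcal/mol.

Within the class (381 counted pairs from 354 reactions), a pair's difference changes by a median of 0.5 kcal/mol, against 4.3 kcal/mol for a reaction energy alone, both as sizes; in eight pairs out of ten the change is 1.0 kcal/mol or less; a lower member can be named in the gas phase in 298 pairs: in the conductor-like model of acetonitrile the same member is lower in 280, the other in none, and the call is too close in 18; that count includes this pair.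

If a further pair from the class is to be judged, carry the difference in the gas phase over unchanged; eight times out of ten the difference in the conductor-like model of acetonitrile lies within 1.0 kcal/mol of that; the lower member stays the lower in 280 of 298 pairs that can be ranked; the 0.5 kcal/mol of a difference compares with 4.3 kcal/mol for a reaction energy on its own: at least double; what is measured is the change of medium, not the error of the continuum model.

For this pair the rule is off by 1.8 kcal/mol, a miss outside the 1.0 kcal/mol that covers eight pairs in ten; the ranking that can be given in the gas phase, with the carbamoyl member lower, is too close to call in the conductor-like model of acetonitrile.

How often such an estimate holds was counted on some computed cases of the class; for further cases it may hold less often.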